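Start by reading the groups off the drawing: `O=c1o[cH:5][c:7](-c2ccccc2)[cH:4][cH:2]1.C[C:6]#[CH:8]>>C[C:6]1=[CH:8][C@@H:5]2OC(=O)[C@H:2]1[CH:4]=[C:7]2c1ccccc1`. On the six-membered ring of the pyrone, C2 stands right beside the ring carbonyl carbon. C5 carries a hydrogen and is bonded to the ring oxygen. C7, next to C5, carries the phenyl group, and C4 links C7 to C2. On the alkyne, C6 carries the methyl group and C8 carries a hydrogen. C2-C6 and C5-C8 are the two new bonds, so the methyl end of the alkyne goes to the carbon beside the carbonyl, and the hydrogen end goes to the carbon beside the ring oxygen. The ester link between C2 and C5 stays in place as a bridge. In the product, C4-C7 rises to a double bond, while C2-C4 and C7-C5 each drop to a single bond and C6-C8 drops from a triple to a double bond. As drawn, from left to right, this step is a Diels-Alder reaction of a 2-pyrone with an alkyne.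

A synthetic chemist wants one number for this, and a few questions come before it. How high is the barrier? From what starting point is it counted? Does the figure move when the method changes, with the structures left alone? Does a solvent around the molecules move it? To begin, the terms of the count need stating: barriers are counted from the separated molecules; unless something else is named they are given in electronic energy, in the gas phase, at ωB97M-V/def2-TZVP//B3LYP-D3(BJ)/def2-SVP. The step has a barrier of 22.0 kcal/mol in electronic energy above the separated molecules at ωB97M-V/def2-TZVP//B3LYP-D3(BJ)/def2-SVP in the gas phase.

The two molecules can also meet and form a complex, and that complex is a starting point of its own. From there the step has a barrier of 27.2 kcal/mol in electronic energy above the complex of the two partners at ωB97M-V/def2-TZVP//B3LYP-D3(BJ)/def2-SVP in the gas phase. How far apart do the two starting points lie with the method that produced the geometries? Counted from the complex of the two partners the barrier in electronic energy at B3LYP-D3(BJ)/def2-SVP in the gas phase is 6.6 kcal/mol higher than counted from the separated molecules. One caution: in a basis of this size each partner borrows the other's basis functions once the two are close, which lowers the complex and the transition state by a few kcal/mol against the separated molecules (basis-set superposition).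

Now hold the structures still and change only the method. With the saddle point and the minima on both sides kept as optimised at B3LYP-D3(BJ)/def2-SVP, the barrier in electronic energy above the separated molecules in the gas phase comes to 17.8 kcal/mol at B3LYP-D3(BJ)/def2-SVP, 25.1 kcal/mol at B3LYP/6-31G(d), 15.0 kcal/mol at PBE0-D3(BJ)/def2-SVP, 17.1 kcal/mol at PBE0-D3(BJ)/def2-TZVP and 22.0 kcal/mol at ωB97M-V/def2-TZVP. Each of the other methods can then be put beside the one that produced the geometries. Taking them in turn, set against B3LYP-D3(BJ)/def2-SVP, B3LYP/6-31G(d)//B3LYP-D3(BJ)/def2-SVP raises the barrier, counted from the separated molecules, by 7.3 kcal/mol, both in electronic energy in the gas phase. Next, set against B3LYP-D3(BJ)/def2-SVP, PBE0-D3(BJ)/def2-SVP//B3LYP-D3(BJ)/def2-SVP lowers the barrier, counted from the separated molecules, by 2.8 kcal/mol, both in electronic energy in the gas phase. Then, set against B3LYP-D3(BJ)/def2-SVP, PBE0-D3(BJ)/def2-TZVP//B3LYP-D3(BJ)/def2-SVP moves the barrier, counted from the separated molecules, by 0.7 kcal/mol, which counts as about the same, both in electronic energy in the gas phase.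

The surrounding medium comes last, with two solvents and two models for each. For the first solvent, going from the gas phase to a conductor-like polarizable continuum model of acetonitrile at B3LYP-D3(BJ)/def2-SVP, in electronic energy, moves the barrier, counted from the separated molecules, by 0.8 kcal/mol, which counts as about the same, and going from the gas phase to the SMD (solvation model based on density) continuum model of acetonitrile at B3LYP-D3(BJ)/def2-SVP, in electronic energy, moves the barrier, counted from the separated molecules, by 0.7 kcal/mol, which counts as about the same. For the second solvent, going from the gas phase to a conductor-like polarizable continuum model of toluene at B3LYP-D3(BJ)/def2-SVP, in electronic energy, moves the barrier, counted from the separated molecules, by 0.5 kcal/mol, which counts as about the same, and going from the gas phase to the SMD (solvation model based on density) continuum model of toluene at B3LYP-D3(BJ)/def2-SVP, in electronic energy, moves the barrier, counted from the separated molecules, by 0.6 kcal/mol, which counts as about the same.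

Where does the step lead? The path has a reaction energy in electronic energy between the minima at the two ends of the path at ωB97M-V/def2-TZVP//B3LYP-D3(BJ)/def2-SVP in the gas phase that comes to -35.4 kcal/mol. It also has a reaction energy in electronic energy between the minima at the two ends of the path at B3LYP-D3(BJ)/def2-SVP in the gas phase that comes to -32.1 kcal/mol.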